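Reading the groups at the reacting atoms straight off the structures as drawn: `C/[N:1]=[N+:8](\C)[N-:3]c1cc(F)cc(F)c1.C[C:7]#[CH:2]>>C[N:1]1[N:8](C)[N:3](c2cc(F)cc(F)c2)[CH:2]=[C:7]1C`. The step drawn here, read from left to right, is a 1,3-dipolar cycloaddition of an azimine to an alkyne.

The azimine is a chain of three nitrogens, N1, N8 and N3. N1 carries a methyl group and is drawn double-bonded to N8. N8, the middle atom, carries the second methyl group and the formal positive charge. N3 carries the formal negative charge and the aryl group, a phenyl ring with fluorine on both meta positions, joined to N3 through its ipso carbon. So each nitrogen of the chain has one substituent, and the two ends of the chain differ: methyl on N1, aryl on N3.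

The other molecule is propyne, with C7 and C2 as the two carbons of the triple bond. C7 is the internal carbon and carries the methyl group; C2 is the terminal carbon and carries one hydrogen. Its two ends differ too, and the drawn product pairs them in one particular way: methyl-bearing C7 with methyl-bearing N1, hydrogen-bearing C2 with aryl-bearing N3.

Two bonds form: N1-C7 and N3-C2. Nothing breaks as drawn. N1-N8 drops to a single bond, C7-C2 goes from triple to double, and N8-N3 is drawn single on both sides. At the saddle point the reacting atoms form a ring of five atoms.

The product, `C[C:7]1=[CH:2][N:3](c2cc(F)cc(F)c2)[N:8](C)[N:1]1C`, has a new five-membered ring of three nitrogens and two carbons, with its one double bond at C7-C2 and no formal charges left on N8 and N3.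

B3LYP-D3(BJ)/def2-SVP, gas phase, for energies, geometries and harmonic frequencies alike; in this class two molecules meet at the saddle point, and both barriers count from the separated molecules. Added here is the change in zero-point energy, the energy that a molecule's vibrations keep even at absolute zero. The barrier goes from 9.9 kcal/mol in electronic energy to 11.1 kcal/mol with zero-point energy: by +1.2 kcal/mol. Four in five of 338 counted reactions of the class show a correction from +0.7 kcal/mol to +1.3 kcal/mol, median +1.0 kcal/mol. For a further reaction of the class: its electronic barrier plus 1.0 kcal/mol, margin 0.3 kcal/mol: enough in at least four of five counted reactions. This reaction's own sum, 10.9 kcal/mol, misses the computed 11.1 kcal/mol by 0.2 kcal/mol: inside the margin.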